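A: `CC(=[C:11]=[OH+])[N:6]([O-])[CH:5](C)C>>C/C(=[C:11](\O)[CH:5](C)C)[N:6]=O` and `[H]/N=C(/[N:8]=[CH2:2])[C:7](C)=[C:9](N)[NH2:3]>>[H]/N=C1/[N:8]([CH3:2])[C:7]1(C)/[C:9](N)=[N:3]/[H]`. Between an isopropyl group that shifts from nitrogen to carbon and a hydrogen that goes from nitrogen to carbon while a ring closes, how does the gap between the two barriers in electronic energy stand beside the gap in free energy, and how far does it move?

B: Start with the reactant of the first reaction and the groups around N6.

A: The reactant is `CC(=[C:11]=[OH+])[N:6]([O-])[CH:5](C)C`. N6 holds three substituents: an oxygen drawn with a negative charge, the isopropyl group through its methine carbon C5, and a carbon that also bears a methyl group. That carbon is doubly bonded to C11, and C11 is doubly bonded in turn to an oxygen that carries a hydrogen and the positive charge. Two cumulated double bonds, then, with C11 in the middle, and two opposite formal charges in one molecule.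

B: C11 has two neighbours there. Name what it has in the product.

A: In `C/C(=[C:11](\O)[CH:5](C)C)[N:6]=O` C11 has three: the hydroxyl oxygen, now singly bonded and uncharged, the methyl-bearing carbon through a double bond, and C5. C5-N6 breaks and C5-C11 forms. The isopropyl group has gone across one carbon, from one end of a three-atom chain to the other. N6, left with two neighbours, is drawn doubly bonded to its oxygen, a nitroso group. Both formal charges are gone.

B: The hydrogens of the isopropyl group and of the hydroxyl oxygen stay where they were.

A: Yes. The count off the drawing is three on the methyl group, one on the oxygen, one on C5 and six on the two methyl groups of the isopropyl group, eleven bonds to hydrogen, and each has the same partner on both sides of the arrow.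

B: Now the second reaction, from C7 outward.

A: The reactant is `[H]/N=C(/[N:8]=[CH2:2])[C:7](C)=[C:9](N)[NH2:3]`. C7 bears a methyl group, a double bond to C9, and a single bond to an imine carbon with its own hydrogen-bearing nitrogen. C9 carries two amino groups; one of them is N3, and H3 is one of its two hydrogens. The imine carbon is also bonded to N8, and N8 is doubly bonded to the methylene carbon C2.

B: C2 and H3 are the two ends of that chain. Say which bonds change.

A: Two bonds form and one breaks. N3-H3 breaks, C2-H3 forms, and C7-N8 forms. Around them C9-N3 rises to a double bond, C9-C7 drops to a single bond and C2-N8 drops to a single bond. At the saddle point the reacting atoms C2, H3, N3, C9, C7 and N8 form a ring of six atoms.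

B: The ring of the product is another matter; name its members.

A: In `[H]/N=C1/[N:8]([CH3:2])[C:7]1(C)/[C:9](N)=[N:3]/[H]` the ring as drawn has three members: C7, N8 and the imine carbon between them. N8 now bears a methyl group, made from C2 and the former H3. C7 has four single bonds, to its methyl group, to the two ring partners and to C9. C9 keeps one amino group and holds N3 as an imine nitrogen with one hydrogen.

B: Count the bonds to hydrogen in that reactant too, amino groups included.

A: One on the imine nitrogen, two on C2, three on the methyl group of C7 and two on each amino group, ten. Nine of them keep their partner; the tenth is N3-H3, which breaks.

B: Put the two drawings side by side, starting from the groups that migrate.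

A: In both reactions something leaves a nitrogen and ends on a carbon of the same molecule, and a nitrogen ends with a double bond that it lacked at the start. What travels is an isopropyl carbon in the one and a hydrogen in the other. The first reaction starts with two formal charges and ends with none, holds two oxygens, and closes no ring; the second has neutral atoms throughout, four nitrogens and no oxygen, and ends with a ring.

B: Keep H3 in view.

A: Read from the lists of bonds that form and break, in the second reaction a hydrogen is among the atoms whose bonds form or break, in the first reaction none is; both start from one molecule and end as one. The level is ωB97M-V/def2-TZVP on geometries from B3LYP-D3(BJ)/def2-SVP in the gas phase throughout; each barrier is counted from the minimum at the reactant end of the path. A frequency calculation at B3LYP-D3(BJ)/def2-SVP gives the zero-point and thermal terms; the temperature is 298.15 K. For the first reaction, in kcal/mol: 50.9 in electronic energy, 48.3 with zero-point energy, 48.6 as an enthalpy, 47.4 as a free energy (harmonic, 1 atm), 47.8 as a free energy (low modes after Grimme, 1 M). For the second reaction, in kcal/mol: 51.1 in electronic energy, 47.2 with zero-point energy, 46.7 as an enthalpy, 47.9 as a free energy (harmonic, 1 atm), 47.7 as a free energy (low modes after Grimme, 1 M). A move of the standard state from 1 atm to 1 M changes neither free-energy barrier: one species goes in and one saddle point comes out in each reaction. What is left of the last step once the standard state is set aside, +0.4 in the first reaction and -0.2 kcal/mol in the second, is the low modes' treatment after Grimme.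

B: Place each of them, the isopropyl shift and then the transfer of H3.

A: The isopropyl group moves from N6 to C11 with all its hydrogens in place, and among the 5,257 reactions from one molecule with no hydrogen among the atoms whose bonds form or break the zero-point step has a median of -1.9 and its first and last tenth at -3.3 and -0.8 kcal/mol: the first reaction's, -2.6 kcal/mol, lies between these two tenths. Where H3 goes from N3 to C2, among the 268 reactions from one molecule, where a hydrogen goes from nitrogen to carbon, the zero-point step has a median of -3.8 and its first and last tenth at -5.5 and -2.9 kcal/mol: the second reaction's, -3.9 kcal/mol, lies between these two tenths. Between the alkyl shift and the hydrogen transfer, adding zero-point energy moves the second reaction's barrier by -3.9 and the first reaction's by -2.6 kcal/mol: the second reaction's step is the lower by 1.3 kcal/mol. Off the drawings one counts every bond to hydrogen, on carbon, nitrogen and oxygen alike; above 2,500 cm-1 the first reaction has eleven modes in the reactant and eleven at the saddle point, the second ten and nine; in both the first count equals the number of bonds to hydrogen atoms; in the second reaction one bond to hydrogen breaks, N3-H3, and one such mode is missing at the saddle point; in the first reaction none breaks and none is missing. N3-H3 is the bond to hydrogen that breaks, and the first reaction's zero-point step has -0.2 from the modes above 2,500 cm-1 and -2.4 kcal/mol from all other modes together, the second's -5.3 and +1.4 kcal/mol: the part of the modes above 2,500 cm-1 is the lower in the second reaction, by 5.1 kcal/mol. Put the isopropyl shift beside the hydrogen transfer: in this pair, as in 79 of 100 of its kind, the lower zero-point step is that of the reaction with a hydrogen among the atoms whose bonds form or break. The modes above 2,500 cm-1 are the stretches of the bonds to hydrogen; in the second reaction the one such bond that breaks has no stretch of that kind at the saddle point: it has become the motion over the barrier, which carries no zero-point energy: so the second reaction's barrier with zero-point energy falls. For the isopropyl shift against the ring closure with hydrogen transfer, counted as the first reaction's barrier less the second's, the gap is -0.2 kcal/mol in electronic energy and +0.1 kcal/mol in free energy (low modes after Grimme, 1 M): it has moved by no more than 1.0 kcal/mol.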